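The bonds to make and break can be read off the labels in `CC(C)[N:1]=[C:4]=O.C[CH:3]=O>>CC(C)[NH:1][C:4](=O)[C:3](C)=O`. The steps of one class all share one pattern of changing bonds between the same elements; in this step a carbon-carbon bond forms, a hydrogen-nitrogen bond forms, a carbon-hydrogen bond breaks and a carbon-nitrogen double bond becomes a single bond; the members are steps that start from two molecules, taken from a public data set and computed anew. In the steps of one class the same bonds change and the same ones share an atom; the members have at most 10 non-hydrogen atoms.

Two small molecules come in. The first, `CC(C)[N:1]=[C:4]=O`, is isopropyl isocyanate: N1 carries the isopropyl group and a double bond to C4, and C4 carries a double-bonded oxygen as well. That makes C4 a carbon with two double bonds and no hydrogen, and N1 has no hydrogen either. The second, `C[CH:3]=O`, is acetaldehyde: C3 carries a methyl group, a double-bonded oxygen and the aldehyde hydrogen H3, the one hydrogen on any of the reacting atoms.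

On the aldehyde side, C3-H3 breaks. H3 goes to N1, and N1-H3 is a new bond. The open position on C3 is taken by the isocyanate carbon as C4-C3 forms, a new carbon-carbon bond between the two molecules. N1-C4 drops to a single bond. At the saddle point the reacting atoms N1, C4, C3 and H3 form a ring of four atoms.

What is new in `C[C:3](=O)[C:4](=O)[NH:1]C(C)C` is a secondary amide with a ketone right beside it: N1 now bears the former H3, and C4 and C3 are two carbonyl carbons joined to each other.

On geometries from B3LYP-D3(BJ)/def2-SVP throughout: electronic energies in the gas phase, with barriers from the separated molecules. Between B3LYP-D3(BJ)/def2-SVP and ωB97M-V/def2-TZVP this step's barrier moves by +2.8 kcal/mol: from 64.9 kcal/mol to 67.7 kcal/mol. Over 76 steps of the class, computed alike, that change has a median of +3.7 kcal/mol; its middle eight tenths run from +1.5 kcal/mol to +6.8 kcal/mol: this step lies inside that span. For a next step computed alike expect the barrier at ωB97M-V/def2-TZVP within 3.1 kcal/mol of its barrier at B3LYP-D3(BJ)/def2-SVP plus the class's median: eight of ten or more of the counted steps lay inside. With nothing added this step's barriers at B3LYP-D3(BJ)/def2-SVP and at ωB97M-V/def2-TZVP lie 2.8 kcal/mol apart; the sum with the median, 68.6 kcal/mol, is 0.9 kcal/mol off, within the allowance. The 76 steps counted include this step.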